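`C/[N:4]=[N+:5](\C)[N-:7]c1ccccc1.FC(F)(F)[C:9]#[CH:6]`

One group changes between the two reactions: the alkyne carries trifluoromethyl on C9 in `[CH:6]#[C:9]C(F)(F)F` and methoxy on C9 in `[CH:6]#[C:9]OC`. Its partner, `C/[N:4]=[N+:5](\C)[N-:7]c1ccccc1`, is the same in both, with N4 at one end of the three-nitrogen chain and N7, bearing the phenyl ring, at the other. Two bonds form, N4-C9 and N7-C6, and a five-membered ring closes through N4, N5, N7, C6 and C9. The varied group stands directly on C9, an atom that gains a bond; C6, the other alkyne carbon, carries a hydrogen.

A sceptic wants three things settled before saying anything about this change. How high is the barrier with each group? How long is each new bond at the transition state? What charge sits on the atoms that react?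

Energies need a convention before they mean anything: unless something else is named, an energy here is an electronic energy at ωB97M-V/def2-TZVP on geometries from B3LYP-D3(BJ)/def2-SVP in the gas phase, and a barrier is counted from the separated molecules. In the calculation, from the trifluoromethyl member to the methoxy member the barrier in electronic energy above the separated molecules at ωB97M-V/def2-TZVP//B3LYP-D3(BJ)/def2-SVP in the gas phase goes up by 5.8 kcal/mol, from 10.4 kcal/mol to 16.2 kcal/mol.

The structures behind those two barriers come next, and for them the charges are IAO charges and the bond orders are of Wiberg's kind, in the IAO basis, at B3LYP-D3(BJ)/def2-SVP. The group stands on C9. The bond to ask about next is N4-C9, the one that ends on that carbon. How long is it at each saddle point? N4-C9 at the transition state of the trifluoromethyl member, 2.10 Å, is longer than that bond at the transition state of the methoxy member, 2.03 Å. What of N7-C6, at the other end of the alkyne? N7-C6 at the transition state of the trifluoromethyl member, 2.15 Å, is shorter than that bond at the transition state of the methoxy member, 2.26 Å.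

Each member also has to be read on its own, one new bond against the other. At the transition state of the trifluoromethyl member, N4-C9 and N7-C6 are about equally far along, and N4-C9 at the transition state of the trifluoromethyl member, 2.10 Å, is shorter than N7-C6, 2.15 Å. Turning to the other group, N7-C6 at the transition state of the methoxy member, 2.26 Å, is longer than N4-C9, 2.03 Å. Where do these structures stand on the path? The transition state is early in both members.

What do the two alkyne carbons carry? The charge on C9 at the transition state of the methoxy member, 0.16 e, is more positive than that at the transition state of the trifluoromethyl member, -0.11 e, and the charge on C6 at the transition state of the methoxy member, -0.30 e, is more negative than that at the transition state of the trifluoromethyl member, -0.16 e. The nitrogen ends need checking too: the charge on N4 at the transition state of the trifluoromethyl member, -0.21 e, is more positive than that at the transition state of the methoxy member, -0.25 e, while the charge on N7 at the transition state of the trifluoromethyl member, -0.22 e, and that at the transition state of the methoxy member, -0.22 e, are about the same.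

Where does the step end? As computed, the reaction energy in electronic energy between the separate, relaxed molecules of the two sides at ωB97M-V/def2-TZVP//B3LYP-D3(BJ)/def2-SVP in the gas phase for the trifluoromethyl member, -64.0 kcal/mol, is higher than that for the methoxy member, -66.9 kcal/mol.

And the N7-C6 distance at the transition state, does it go along with the barrier in this pair?

In this pair the lower barrier in electronic energy above the separated molecules at ωB97M-V/def2-TZVP//B3LYP-D3(BJ)/def2-SVP in the gas phase goes with the shorter N7-C6 distance at the transition state.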